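What do the drawn structures show before any energy is known? The reactant `C[C:8](=[CH2:2])[O:1][CH2:4]/[CH:3]=[CH:7]/CC#N` carries a methyl group on C8, beside the methylene end C2, and O1 links C8 to the methylene C4. C7 bears a methylene that leads on to a cyano group. On the way to `C[C:8]([CH2:2][C@@H:7](CC#N)[CH:3]=[CH2:4])=[O:1]`, C2-C7 forms and O1-C4 breaks. C8-O1 rises to a double bond and C4-C3 rises to a double bond. C2-C8 drops to a single bond and C3-C7 drops to a single bond. At the transition state the reacting atoms form a ring of six atoms, in the boat shape.

How high would one put the climb from the structures alone? The forecaster reasoned that the methyl group on C8 should ease the step somewhat. It thought that the cyano group, behind its saturated spacer, would matter little electronically, while the chain on C7 was expected to cost energy in the boat arrangement. The forecaster judged the boat to be intrinsically disfavoured against a chair, so it expected a barrier above that of the parent chair case. For the reaction energy, the forecaster argued that the new carbonyl double bond should make the step strongly downhill, and it expected the change from an internal to a terminal alkene to temper that slightly.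

What has to be fixed before a number means anything? The convention: the level is ωB97M-V/def2-TZVP//B3LYP-D3(BJ)/def2-SVP in the gas phase and the energies are given in electronic energy, unless something else is named; a barrier is counted from the reactant at its lowest located minimum. The saddle point then stands at a 35.5 kcal/mol barrier in electronic energy above the reactant at its lowest located minimum at ωB97M-V/def2-TZVP//B3LYP-D3(BJ)/def2-SVP in the gas phase. On the height of the climb, the blind forecast of 33.0 kcal/mol for the barrier in electronic energy above the reactant at its lowest located minimum at ωB97M-V/def2-TZVP//B3LYP-D3(BJ)/def2-SVP in the gas phase lies 2.5 kcal/mol under the calculated value. For the two sides of the step, the calculation gives a reaction energy in electronic energy between the separate, relaxed molecules of the two sides at ωB97M-V/def2-TZVP//B3LYP-D3(BJ)/def2-SVP in the gas phase that comes to -21.5 kcal/mol. The blind forecast of -19.0 kcal/mol for the reaction energy in electronic energy between the separate, relaxed molecules of the two sides at ωB97M-V/def2-TZVP//B3LYP-D3(BJ)/def2-SVP in the gas phase lies 2.5 kcal/mol over the calculated value.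

Does the same saddle point keep its number at other levels? Side by side, on the geometries optimised at B3LYP-D3(BJ)/def2-SVP, the saddle point's and those of the minima on both sides, the barrier in electronic energy above the reactant at its lowest located minimum in the gas phase comes to 29.5 kcal/mol at B3LYP-D3(BJ)/def2-SVP, 33.4 kcal/mol at B3LYP/6-31G(d), 27.9 kcal/mol at B3LYP-D3(BJ)/6-31G(d), 36.3 kcal/mol at M06-2X/6-31G(d) and 35.5 kcal/mol at ωB97M-V/def2-TZVP. Counted against the geometry's own level, going from B3LYP-D3(BJ)/def2-SVP to B3LYP/6-31G(d)//B3LYP-D3(BJ)/def2-SVP, in electronic energy in the gas phase, raises the barrier, counted from the reactant at its lowest located minimum, by 3.8 kcal/mol. With the dispersion term kept, going from B3LYP-D3(BJ)/def2-SVP to B3LYP-D3(BJ)/6-31G(d)//B3LYP-D3(BJ)/def2-SVP, in electronic energy in the gas phase, lowers the barrier, counted from the reactant at its lowest located minimum, by 1.6 kcal/mol. Finally, going from B3LYP-D3(BJ)/def2-SVP to M06-2X/6-31G(d)//B3LYP-D3(BJ)/def2-SVP, in electronic energy in the gas phase, raises the barrier, counted from the reactant at its lowest located minimum, by 6.8 kcal/mol.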